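Methyl groups, a trifluoroacetyl group and a ring oxygen sit on or next to the reacting atoms of `C/[N:8]=[N+:7](\C)[N-:5]C(=O)C(F)(F)F.C1C[CH:3]=[CH:6]O1>>C[N:8]1[N:7](C)[N:5](C(=O)C(F)(F)F)[C@H:3]2CCO[C@@H:6]12`. As drawn, from left to right, this step is a 1,3-dipolar cycloaddition of an azimine to an alkene. The azimine `C/[N:8]=[N+:7](\C)[N-:5]C(=O)C(F)(F)F` is an open chain of three nitrogen atoms, N8, N7 and N5. N8 carries a methyl group and is joined to N7 by a double bond. The central atom, N7, carries the second methyl group and the formal positive charge. N5, at the other end of the chain, carries the formal negative charge and a trifluoroacetyl group: the atom next to N5 is a carbonyl carbon, and that carbon bears a trifluoromethyl group. The alkene `C1C[CH:3]=[CH:6]O1` is a dihydrofuran, a ring of five atoms that contains one oxygen and one carbon-carbon double bond, C6-C3. Each of these two alkene carbons bears one hydrogen. C6 is bonded directly to the ring oxygen. C3 is bonded to a ring methylene group, and a second methylene group links that one to the oxygen. As drawn, the methyl-bearing end of the nitrogen chain meets the oxygen-bearing alkene carbon, and the acylated end meets the other alkene carbon. Two bonds form, N8-C6 and N5-C3. N8-N7 drops to a single bond, and C6-C3 drops to a single bond. The product `C[N:8]1[N:7](C)[N:5](C(=O)C(F)(F)F)[C@H:3]2CCO[C@@H:6]12` carries no formal charges and holds a new ring of five atoms, made up of N8, N7, N5, C3 and C6, which shares C6-C3 with the oxygen ring. C6 now bears the ring oxygen, N8 and one hydrogen, and C3 bears N5, a methylene group and one hydrogen. Electronic energies in the gas phase, barriers from the separated molecules; both levels on geometries from B3LYP-D3(BJ)/def2-SVP. 13.6 kcal/mol at B3LYP/def2-SVP, 3.1 kcal/mol at B3LYP-D3(BJ)/def2-SVP: this step's barrier moves by -10.5 kcal/mol between the two. The class's own record, 154 steps computed alike: a median move of -10.3 kcal/mol, eight of ten from -11.6 kcal/mol to -8.5 kcal/mol: this step lies inside that span. A next step of this class computed alike: its barrier at B3LYP/def2-SVP plus the class's median, give or take 1.8 kcal/mol, is what to expect at B3LYP-D3(BJ)/def2-SVP: it held in eight of ten or more of these steps. On this step itself 13.6 kcal/mol with the median added gives 3.3 kcal/mol, 0.2 kcal/mol from the 3.1 kcal/mol at B3LYP-D3(BJ)/def2-SVP: within that allowance. With the geometries unchanged, a better level, ωB97M-V/def2-TZVP, gives this step a barrier of 12.4 kcal/mol.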